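`C=CC[N+:3](=[CH2:5])[O-:4].Cl[C:2]#[CH:7]`

Bonds to make: C5-C7 forms and O4-C2 forms. None of the drawn bonds breaks outright. The starting pair is `C=CC[N+:3](=[CH2:5])[O-:4]` and `Cl[C:2]#[CH:7]`, and the product is `C=CC[N:3]1[CH2:5][CH:7]=[C:2](Cl)[O:4]1`. Reading the drawings: C5 is the methylene end, doubly bonded to N3, which carries the formal positive charge and the allyl group. O4 sits on N3 with the formal negative charge. In the other molecule C2 bears the chlorine and C7 the hydrogen. C5-N3 drops to a single bond. The triple bond C7-C2 ends as a double bond in the product. The allyl group takes no part in any of this. At the saddle point the reacting atoms form a ring of five atoms: C5, N3, O4, C2 and C7.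

Now the energies. Convention for these notes: the level is B3LYP-D3(BJ)/def2-SVP in the gas phase and the energies are given in electronic energy, unless something else is named; a barrier is counted from the separated molecules. All structures, the saddle point and the minima on both sides, were optimised at that one level, and every other level below is a single point on them.

How high is the barrier at the geometry's own level? The calculation gives a barrier in electronic energy above the separated molecules at B3LYP-D3(BJ)/def2-SVP in the gas phase that comes to 7.5 kcal/mol. What does closing the ring return? Here the result is a reaction energy in electronic energy between the separate, relaxed molecules of the two sides at B3LYP-D3(BJ)/def2-SVP in the gas phase that comes to -55.7 kcal/mol.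

How does the number differ at the other levels? I take them name by name, starting with the one that shares its functional name with the home level. This single point yields a barrier in electronic energy above the separated molecules at B3LYP/6-31G(d)//B3LYP-D3(BJ)/def2-SVP in the gas phase that comes to 11.7 kcal/mol. Against the home level, going from B3LYP-D3(BJ)/def2-SVP to B3LYP/6-31G(d)//B3LYP-D3(BJ)/def2-SVP, in electronic energy in the gas phase, raises the barrier, counted from the separated molecules, by 4.1 kcal/mol. Its companion number is a reaction energy in electronic energy between the separate, relaxed molecules of the two sides at B3LYP/6-31G(d)//B3LYP-D3(BJ)/def2-SVP in the gas phase that comes to -54.4 kcal/mol.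

Next, the level that keeps the home basis set. It returns a barrier in electronic energy above the separated molecules at PBE0-D3(BJ)/def2-SVP//B3LYP-D3(BJ)/def2-SVP in the gas phase that comes to 6.2 kcal/mol. As a shift, going from B3LYP-D3(BJ)/def2-SVP to PBE0-D3(BJ)/def2-SVP//B3LYP-D3(BJ)/def2-SVP, in electronic energy in the gas phase, lowers the barrier, counted from the separated molecules, by 1.4 kcal/mol. For the two sides it has a reaction energy in electronic energy between the separate, relaxed molecules of the two sides at PBE0-D3(BJ)/def2-SVP//B3LYP-D3(BJ)/def2-SVP in the gas phase that comes to -63.3 kcal/mol.

Then the two levels that share a basis set between them. One of them has a barrier in electronic energy above the separated molecules at M06-2X/6-311+G(d,p)//B3LYP-D3(BJ)/def2-SVP in the gas phase that comes to 10.5 kcal/mol. Going from B3LYP-D3(BJ)/def2-SVP to M06-2X/6-311+G(d,p)//B3LYP-D3(BJ)/def2-SVP, in electronic energy in the gas phase, raises the barrier, counted from the separated molecules, by 3.0 kcal/mol. With it comes a reaction energy in electronic energy between the separate, relaxed molecules of the two sides at M06-2X/6-311+G(d,p)//B3LYP-D3(BJ)/def2-SVP in the gas phase that comes to -56.8 kcal/mol. Its partner has a barrier in electronic energy above the separated molecules at ωB97X-D/6-311+G(d,p)//B3LYP-D3(BJ)/def2-SVP in the gas phase that comes to 11.8 kcal/mol. Going from B3LYP-D3(BJ)/def2-SVP to ωB97X-D/6-311+G(d,p)//B3LYP-D3(BJ)/def2-SVP, in electronic energy in the gas phase, raises the barrier, counted from the separated molecules, by 4.3 kcal/mol. With that comes a reaction energy in electronic energy between the separate, relaxed molecules of the two sides at ωB97X-D/6-311+G(d,p)//B3LYP-D3(BJ)/def2-SVP in the gas phase that comes to -56.2 kcal/mol.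

One level remains. The single point there has a barrier in electronic energy above the separated molecules at ωB97M-V/def2-TZVP//B3LYP-D3(BJ)/def2-SVP in the gas phase that comes to 11.4 kcal/mol. Going from B3LYP-D3(BJ)/def2-SVP to ωB97M-V/def2-TZVP//B3LYP-D3(BJ)/def2-SVP, in electronic energy in the gas phase, raises the barrier, counted from the separated molecules, by 3.9 kcal/mol. To close the entry, the same level has a reaction energy in electronic energy between the separate, relaxed molecules of the two sides at ωB97M-V/def2-TZVP//B3LYP-D3(BJ)/def2-SVP in the gas phase that comes to -57.3 kcal/mol.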